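Here is the reaction, `O=[N+]([O-])c1ccc([C@H:6]([CH:9]=[CH2:2])[O:3][C:7](C(Cl)(Cl)Cl)=[NH:4])cc1>>O=[N+]([O-])c1ccc(/[CH:6]=[CH:9]/[CH2:2][NH:4][C:7](C(Cl)(Cl)Cl)=[O:3])cc1`, and you start with the bonds to make and to break, named by their atom labels. The step drawn here, read from left to right, is a [3,3]-sigmatropic rearrangement of an allylic imidate to an amide (the Overman type). Which bond is new on the product side? N4-C2 forms, and it joins the nitrogen to the terminal methylene carbon of the reactant. Which bond is gone? O3-C6 breaks, and that parts the oxygen from the carbon that bears the aryl ring.

Now, what is each molecule? On the left you have a trichloroacetimidate. C6 is a stereocentre, and it carries a hydrogen, a para-nitrophenyl group, O3 and a vinyl group made of C9 and C2. O3 links C6 to C7. C7 bears the trichloromethyl group and a double bond to N4, and N4 carries one hydrogen.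

And on the right? You have a trichloroacetamide with a cinnamyl-type chain on its nitrogen. C7-O3 rises to a double bond, which gives the carbonyl group, and N4-C7 drops to a single bond. N4 now has C7 and C2 as its two carbon neighbours.

What happens along the carbon chain? C9-C2 drops to a single bond, which leaves C2 as a methylene group. C6-C9 rises to a double bond, drawn trans, and C6 is no longer a stereocentre.

The energies are electronic, in the gas phase; the geometries come from B3LYP-D3(BJ)/def2-SVP and stay the same at both levels; a reaction energy is the difference between the reactant and the product, each at its lowest located minimum. The reaction energy of this step is -24.1 kcal/mol at B3LYP-D3(BJ)/def2-SVP, -19.3 kcal/mol at ωB97M-V/def2-TZVP: the reaction energy shifts by +4.8 kcal/mol. In this class, with 279 steps counted, shifts run from +0.6 kcal/mol to +4.7 kcal/mol in eight cases of ten, with a median of +2.6 kcal/mol; this step, one of those counted, lies over that span. For a further step in this class, its reaction energy at B3LYP-D3(BJ)/def2-SVP plus 2.6 kcal/mol stands for the one at ωB97M-V/def2-TZVP, with a margin of 2.1 kcal/mol (how far that span reaches from its median); such a margin covers the move from one level to the other and says nothing of the error left at the second. On this step: -24.1 kcal/mol plus 2.6 kcal/mol gives -21.5 kcal/mol; the value computed at ωB97M-V/def2-TZVP is -19.3 kcal/mol; the difference, 2.2 kcal/mol, is outside the margin.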